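Look first at the bonds that form and break in this step: `c1ccc2c(-c3ccc([CH:5]=[O:6])o3)cccc2c1.[RuH:1]<-1<-2<-3<-4<-5<-6(<-[c]7(C)[cH]6[c]5([cH]2[c]3([cH]47)C)C)[N](S(C)(=O)=O)CC[NH2:4]1>>c1ccc2c(-c3ccc([CH2:5][OH:6])o3)cccc2c1.[Ru:1]1<-2<-3<-4<-5<-6([NH:4]CC[N]1S(=O)(C)=O)<-[c]1([cH]6[c]5(C)[cH]4[c]2([cH]13)C)C`. By the drawing, C5-H1 and O6-H4 form while Ru1-H1 and N4-H4 break. As drawn, the step is a transfer of two hydrogens, one from ruthenium and one from nitrogen, to a carbonyl group. An arrow shows a ligand atom that lends electrons to the metal, and arrows from neighbouring carbons stand together for one side-on hold. The source of the coordinates and energies is OrbMol v2, a neural network potential. At the start Ru1 holds mesitylene and a mesylated ethylenediamine. The metal holds H1 as a hydride, and N4, the amine nitrogen of the diamine, holds H4. The partner is an aldehyde, C5-O6, carried on a furan ring that also bears a naphthyl group on its other carbon beside the ring oxygen. The product is the matching furyl methanol, and the metal is left as the amido complex. The ring ligand and the diamine both stay on ruthenium from the first drawing to the last.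

The drawing leaves some things open. Do the partners stay as one unit? At the start and at the end the two drawn molecules form one complex. On which side of the carbonyl does the hydride arrive? The aromatic ring on C5 points away from the ring ligand of Ru1, and the opposite arrangement was not computed. How far has each hydrogen travelled at the saddle point? At the transition state the hydride lies nearer to carbon than to the metal but still bridges both, and the proton is on the move. At the saddle point C5-H1 stands at 1.20 Å, and Ru1-H1 is 1.99 Å in the transition structure. O6-H4 is 1.47 Å at the saddle, and at the saddle point N4-H4 reads 1.11 Å. O6-C5 is 1.33 Å at the saddle, and at the transition state Ru1-N4 is 2.10 Å. At the saddle point the angle Ru1-H1-C5 comes to 140°, and the angle N4-H4-O6 measures 160° at the transition state. Does the whole transfer run in one stage? A stop on the way, at an ion pair in which only the hydride has moved, is not ruled out by this method, and it would mean a second saddle point.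

Now for the energies. OrbMol v2 was fitted to ωB97M-V/def2-TZVPD; a small network taught at that level on like steps corrected the electronic energies. No bond lengths are given for the start and the end, as too few were checked. Barriers count from the starting form, in gas-phase electronic energy. The step takes a climb of 15.3 kcal/mol to the saddle point. The start is one located arrangement of the partners, in one conformer, which need not be the lowest. The end minus the start is 0.4 kcal/mol, too little to call one the lower. Zero-point energy is missing from the electronic energies, while a hydrogen moves in this step.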